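`CC(=O)N(C)[C:4]1=[CH:3][C@@H:7]([B:9]2OCCO2)[CH:5]=[CH:8]1`

The reaction as drawn carries a boryl group on the ring carbon C7 and an amide nitrogen on the ring carbon C4: `CC(=O)N(C)[C:4]1=[CH:3][C@@H:7]([B:9]2OCCO2)[CH:5]=[CH:8]1>>CC(=O)N(C)[C:4]1=[CH:8][C@H:5]([B:9]2OCCO2)[CH:7]=[CH:3]1`. The step drawn here, read from left to right, is a [1,5]-sigmatropic shift of a boryl group around a cyclopentadiene ring. The two sides of this step are mirror images of one molecule, which a drawing without stereo marks does not show: the step is degenerate.

What does the reactant hold at the boron end? C7 is the saturated carbon of the five-membered carbon ring and bears one hydrogen beside boron B9. B9 belongs to a second five-membered ring, closed through two oxygens and two methylene carbons.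

Which atoms flank C7? Its ring neighbours are C3 and C5, each with one hydrogen. C3 is double-bonded to C4 and C5 to C8, and C8 bears one hydrogen too. C4 is bonded to neither C7 nor C5: C3 stands between C4 and C7, and C8 stands between C4 and C5.

What stands on C4? Its substituent is the nitrogen of a tertiary amide, and this nitrogen carries a methyl group and an acetyl group.

Which bonds change? B9-C7 breaks and B9-C5 forms. C4-C3 drops to a single bond, and C5-C8 drops to a single bond. C7-C3 rises to a double bond, and C8-C4 rises to a double bond.

What is new in the product? Its saturated ring carbon is C5, which now bears B9 and one hydrogen, while C7 carries its hydrogen alone.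

Geometries from B3LYP-D3(BJ)/def2-SVP; on them electronic energies in the gas phase, barriers from the reactant at its lowest located minimum. From B3LYP-D3(BJ)/def2-SVP to B3LYP-D3(BJ)/def2-TZVP this step's barrier goes from 13.5 kcal/mol to 15.2 kcal/mol: by +1.7 kcal/mol. Computed alike, 92 steps of its class show a median move of +0.8 kcal/mol; between +0.3 kcal/mol and +1.5 kcal/mol fall eight of ten moves: this step lies over the upper end of that span. For a next step of this class computed alike: add the class's median to the barrier at B3LYP-D3(BJ)/def2-SVP and allow for 0.7 kcal/mol: in eight of ten or more of these steps the sum lay that near the barrier at B3LYP-D3(BJ)/def2-TZVP. With no median added, this step's two barriers, 13.5 kcal/mol and 15.2 kcal/mol, are 1.7 kcal/mol apart; with the median added the sum reads 14.3 kcal/mol and misses by 0.9 kcal/mol: outside the allowance. None of the 92 steps counted is this step.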